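Let us look at which groups sit on the reacting atoms in `CC[N:7]=[N+:9]=[N-:6].C/[CH:3]=[CH:4]/[N+](=O)[O-]>>CC[N:7]1[N:9]=[N:6][C@H:4]([N+](=O)[O-])[C@H:3]1C`. C4 carries the nitro group and C3 carries a methyl group, and these two carbons are joined by the double bond. N7 carries the ethyl group, N6 is the bare terminal nitrogen, and N9 stands between them. Two bonds must form, N7-C3 and N6-C4, and that closes a five-membered ring. C3-C4 drops to a single bond, and N7-N9 drops to a single bond.

As drawn, from left to right, this step is a 1,3-dipolar cycloaddition of an azide to an alkene.

Now, what would one expect from these drawings alone? The forecaster reasoned that the nitro group should make the alkene strongly electron poor. The barrier should then lie below that of an unactivated alkene. The forecaster expected the methyl group on C3 and the bending of the linear azide to raise it somewhat. The forecaster reasoned that two pi bonds would become two sigma bonds in a new ring. The step should therefore be clearly exothermic.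

Before we write any number on the board, we fix our convention: unless something else is named, an energy here is an electronic energy at ωB97M-V/def2-TZVP on geometries from B3LYP-D3(BJ)/def2-SVP in the gas phase and a barrier is counted from the separated molecules. For the climb to the saddle point, the calculation gives a barrier of 14.6 kcal/mol in electronic energy above the separated molecules at ωB97M-V/def2-TZVP//B3LYP-D3(BJ)/def2-SVP in the gas phase. The blind forecast of 18.5 kcal/mol for the barrier in electronic energy above the separated molecules at ωB97M-V/def2-TZVP//B3LYP-D3(BJ)/def2-SVP in the gas phase came out 3.9 kcal/mol too high.

That same saddle point can carry several numbers, so let us go through the kinds of energy one at a time. Next to the bare value we write a barrier of 15.8 kcal/mol in electronic energy with zero-point energy above the separated molecules at ωB97M-V/def2-TZVP//B3LYP-D3(BJ)/def2-SVP in the gas phase. Enthalpy comes next, and we have a barrier of 15.1 kcal/mol in enthalpy above the separated molecules at ωB97M-V/def2-TZVP//B3LYP-D3(BJ)/def2-SVP in the gas phase.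

Now comes the quantity that enters the rate constant of a step: the cost of reaching the saddle point from the reactants at a stated temperature and standard state.

On the harmonic footing, we note a barrier of 29.2 kcal/mol in free energy (harmonic, 1 atm) above the separated molecules at ωB97M-V/def2-TZVP//B3LYP-D3(BJ)/def2-SVP in the gas phase. With the low modes treated apart, the board shows a barrier of 29.4 kcal/mol in free energy (low modes after Grimme, 1 atm) above the separated molecules at ωB97M-V/def2-TZVP//B3LYP-D3(BJ)/def2-SVP in the gas phase. Moving to the other standard state, we find a barrier of 27.3 kcal/mol in free energy (harmonic, 1 M) above the separated molecules at ωB97M-V/def2-TZVP//B3LYP-D3(BJ)/def2-SVP in the gas phase. The low-mode counterpart is a barrier of 27.5 kcal/mol in free energy (low modes after Grimme, 1 M) above the separated molecules at ωB97M-V/def2-TZVP//B3LYP-D3(BJ)/def2-SVP in the gas phase.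

Now we turn to where the step leads. The step ends with a reaction energy of -29.3 kcal/mol in electronic energy between the separate, relaxed molecules of the two sides at ωB97M-V/def2-TZVP//B3LYP-D3(BJ)/def2-SVP in the gas phase. The blind forecast of -30.0 kcal/mol for the reaction energy in electronic energy between the separate, relaxed molecules of the two sides at ωB97M-V/def2-TZVP//B3LYP-D3(BJ)/def2-SVP in the gas phase came out 0.7 kcal/mol too low, which counts as a hit. We also have a reaction energy of -24.0 kcal/mol in electronic energy between the minima at the two ends of the path at ωB97M-V/def2-TZVP//B3LYP-D3(BJ)/def2-SVP in the gas phase. We close on a reaction energy of -18.9 kcal/mol in electronic energy between the minima at the two ends of the path at B3LYP-D3(BJ)/def2-SVP in the gas phase.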